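In `C[Si](C)(C)C[C:8](=O)[O:9]/[CH:5]=[CH:1]\[CH:7]=[N:6]\C>>C[Si](C)(C)C[C:8](=O)[N:6](C)/[CH:7]=[CH:1]\[CH:5]=[O:9]`, the carbonyl carbon C8 carries a trimethylsilylmethyl group and is bound to the ester oxygen O9. O9 sits on C5, and C5 is joined through C1 to C7. C7 is doubly bound to N6, and N6 bears a methyl group. On the right of the arrow, N6 carries the methyl group, the acyl carbon C8 and C7, while C5 ends as the carbon of an aldehyde group with O9 as its oxygen.

As drawn, from left to right, this step is a 1,5-shift of an acyl group from oxygen to nitrogen.

N6-C8 forms and O9-C8 breaks. C7-C1 rises to a double bond and C5-O9 rises to a double bond. N6-C7 drops to a single bond and C1-C5 drops to a single bond.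

The forecaster reasoned that an amide would be more stable than an ester of the same acid. It reasoned that a relatively weak imine pi bond would be traded for a strong carbon-oxygen double bond. It thought that push-pull delocalization would stabilize the conjugated product well. One would then expect a clearly exothermic step. For the climb, the forecaster pictured attack of N6 on C8 coupled to expulsion of O9. It assumed some charge separation at the transition state. The forecaster judged that the trimethylsilylmethyl group would neither raise nor lower the barrier much.

The level is ωB97M-V/def2-TZVP//B3LYP-D3(BJ)/def2-SVP in the gas phase and the energies are given in electronic energy, unless something else is named; a barrier is counted from the reactant at its lowest located minimum. For the saddle point, the calculation finds a barrier of 16.7 kcal/mol in electronic energy above the reactant at its lowest located minimum at ωB97M-V/def2-TZVP//B3LYP-D3(BJ)/def2-SVP in the gas phase. The blind forecast of 24.0 kcal/mol for the barrier in electronic energy above the reactant at its lowest located minimum at ωB97M-V/def2-TZVP//B3LYP-D3(BJ)/def2-SVP in the gas phase was 7.3 kcal/mol too high.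

That figure is one of several for the same saddle point. Moving away from the bare electronic energy, the first correction yields a barrier of 16.4 kcal/mol in electronic energy with zero-point energy above the reactant at its lowest located minimum at ωB97M-V/def2-TZVP//B3LYP-D3(BJ)/def2-SVP in the gas phase. The next correction brings a barrier of 15.7 kcal/mol in enthalpy above the reactant at its lowest located minimum at ωB97M-V/def2-TZVP//B3LYP-D3(BJ)/def2-SVP in the gas phase. For the free energy, the step has a barrier of 18.8 kcal/mol in free energy (harmonic, 1 atm) above the reactant at its lowest located minimum at ωB97M-V/def2-TZVP//B3LYP-D3(BJ)/def2-SVP in the gas phase.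

The treatment of low modes after Grimme gives each vibration an entropy between that of a harmonic oscillator and that of a free rotor, closer to the rotor the softer the vibration, while zero-point energy and enthalpy stay harmonic. With that treatment, the calculation arrives at a barrier of 17.9 kcal/mol in free energy (low modes after Grimme, 1 atm) above the reactant at its lowest located minimum at ωB97M-V/def2-TZVP//B3LYP-D3(BJ)/def2-SVP in the gas phase. A change of standard state gives a barrier of 18.8 kcal/mol in free energy (harmonic, 1 M) above the reactant at its lowest located minimum at ωB97M-V/def2-TZVP//B3LYP-D3(BJ)/def2-SVP in the gas phase and a barrier of 17.9 kcal/mol in free energy (low modes after Grimme, 1 M) above the reactant at its lowest located minimum at ωB97M-V/def2-TZVP//B3LYP-D3(BJ)/def2-SVP in the gas phase.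

The geometries can also be kept while the method is exchanged. For this comparison, the barrier in electronic energy above the reactant at its lowest located minimum in the gas phase, always with the saddle point and the minima on both sides as optimised at B3LYP-D3(BJ)/def2-SVP, comes to 13.7 kcal/mol at B3LYP-D3(BJ)/def2-SVP, 18.6 kcal/mol at B3LYP/6-31G(d), 17.6 kcal/mol at ωB97X-D/def2-TZVP and 16.7 kcal/mol at ωB97M-V/def2-TZVP. Against the geometry's own level, the two shifts read differently. Set against B3LYP-D3(BJ)/def2-SVP, B3LYP/6-31G(d)//B3LYP-D3(BJ)/def2-SVP raises the barrier, counted from the reactant at its lowest located minimum, by 4.9 kcal/mol, both in electronic energy in the gas phase. In the same comparison, set against B3LYP-D3(BJ)/def2-SVP, ωB97X-D/def2-TZVP//B3LYP-D3(BJ)/def2-SVP raises the barrier, counted from the reactant at its lowest located minimum, by 3.9 kcal/mol, both in electronic energy in the gas phase.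

The path closes with a reaction energy of -6.6 kcal/mol in electronic energy between the minima at the two ends of the path at ωB97M-V/def2-TZVP//B3LYP-D3(BJ)/def2-SVP in the gas phase. Its ends also show a reaction energy of -10.0 kcal/mol in electronic energy between the minima at the two ends of the path at B3LYP-D3(BJ)/def2-SVP in the gas phase. The two molecules show a reaction energy of -3.3 kcal/mol in electronic energy between the separate, relaxed molecules of the two sides at ωB97M-V/def2-TZVP//B3LYP-D3(BJ)/def2-SVP in the gas phase. The blind forecast of -18.0 kcal/mol for the reaction energy in electronic energy between the separate, relaxed molecules of the two sides at ωB97M-V/def2-TZVP//B3LYP-D3(BJ)/def2-SVP in the gas phase was 14.7 kcal/mol too low.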